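`C[O:2][CH2:9][N:7]=[C:4]=N`

Look at the reactant with me and start at the methyl end. A methyl group stands on O2, O2 stands on the methylene carbon C9, and C9 is joined to N7. N7 carries a double bond to C4, and C4 carries a second double bond to a terminal nitrogen with one hydrogen. Here is the step as drawn: `C[O:2][CH2:9][N:7]=[C:4]=N>>[H]/N=[C:4](\[N:7]=[CH2:9])[O:2]C`.

What has changed between the two sides? The oxygen, with its methyl group still on it, has moved from C9 to C4. O2-C4 forms and C9-O2 breaks. N7-C4 drops to a single bond, and C9-N7 rises to a double bond. C9 ends as a methylene end on N7, and the terminal nitrogen keeps its hydrogen and its double bond to C4. Count the atoms in play: O2, C4, N7 and C9. At the saddle point these reacting atoms form a ring of four atoms.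

The saddle point and the minima on both sides were optimised at B3LYP-D3(BJ)/def2-SVP, and that is where the geometries come from. Every other level you meet today is a single point on those geometries. Two questions are open. How high is the barrier to this move of the oxygen? And how far does that number differ from one level to the next? The level is B3LYP-D3(BJ)/def2-SVP in the gas phase and the energies are given in electronic energy, unless something else is named; a barrier is counted from the minimum at the reactant end of the path.

Take the shifts before the barriers, one level at a time. What happens at B3LYP/def2-SVP, whose basis set is the one the geometries were found with? Set against B3LYP-D3(BJ)/def2-SVP, B3LYP/def2-SVP//B3LYP-D3(BJ)/def2-SVP moves the barrier, counted from the minimum at the reactant end of the path, by 0.4 kcal/mol, which counts as about the same, both in electronic energy in the gas phase. Now a name that differs in both of its parts: what about M06-2X/def2-TZVP? Set against B3LYP-D3(BJ)/def2-SVP, M06-2X/def2-TZVP//B3LYP-D3(BJ)/def2-SVP raises the barrier, counted from the minimum at the reactant end of the path, by 2.1 kcal/mol, both in electronic energy in the gas phase. And ωB97M-V/def2-TZVP, with another functional on that second basis set? Set against B3LYP-D3(BJ)/def2-SVP, ωB97M-V/def2-TZVP//B3LYP-D3(BJ)/def2-SVP lowers the barrier, counted from the minimum at the reactant end of the path, by 1.5 kcal/mol, both in electronic energy in the gas phase.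

With the shifts in hand, what are the barriers themselves? In the calculation, on the geometries optimised at B3LYP-D3(BJ)/def2-SVP, the saddle point's and those of the minima on both sides, the barrier in electronic energy above the minimum at the reactant end of the path in the gas phase comes to 50.3 kcal/mol at B3LYP-D3(BJ)/def2-SVP, 50.7 kcal/mol at B3LYP/def2-SVP, 52.4 kcal/mol at M06-2X/def2-TZVP and 48.8 kcal/mol at ωB97M-V/def2-TZVP.

Now the two ends of the path. How do the minima on both sides stand to each other at these levels? The calculation gives a reaction energy of -4.5 kcal/mol in electronic energy between the minima at the two ends of the path at B3LYP-D3(BJ)/def2-SVP in the gas phase. Next in the order comes a reaction energy of -4.2 kcal/mol in electronic energy between the minima at the two ends of the path at B3LYP/def2-SVP//B3LYP-D3(BJ)/def2-SVP in the gas phase. Then stands a reaction energy of -3.9 kcal/mol in electronic energy between the minima at the two ends of the path at M06-2X/def2-TZVP//B3LYP-D3(BJ)/def2-SVP in the gas phase. The fourth level gives a reaction energy of -5.4 kcal/mol in electronic energy between the minima at the two ends of the path at ωB97M-V/def2-TZVP//B3LYP-D3(BJ)/def2-SVP in the gas phase.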